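`O=[C:5]1[C@@H:2]2[C@H](c3ccncc3)C[C@@H:7]([CH:8]=[CH:4]2)[O:3]1`

A pyridyl group sits on the saturated ring carbon next to C2, and a methylene group sits next to C7, in the labelled reaction `O=[C:5]1[C@@H:2]2[C@H](c3ccncc3)C[C@@H:7]([CH:8]=[CH:4]2)[O:3]1>>O=[C:5]=[O:3].c1cc([C@@H]2C[CH:7]=[CH:8][CH:4]=[CH:2]2)ccn1`. The pyridyl group is joined through the ring carbon opposite its nitrogen. The step drawn here, read from left to right, is a retro-Diels-Alder loss of carbon dioxide from the bicyclic adduct of a 2-pyrone and an alkene.

In the reactant, C2 and C7 are the bridgehead carbons of the bicyclic skeleton, and each carries one hydrogen. Three bridges link them. One is the lactone unit: C5 carries the carbonyl oxygen and is bonded to C2 and to O3, and O3 is bonded to C7. Another is the alkene, with C4 bonded to C2 and C8 bonded to C7; each of these two carbons carries one hydrogen. The remaining bridge is saturated and consists of the carbon bearing the pyridyl group, bonded to C2, and the methylene carbon, bonded to C7. Any two of the bridges, with the bridgeheads, make up a six-membered ring.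

C2-C5 and C7-O3 break. The first of these joins two carbons, the other a carbon and an oxygen, and each runs from a bridgehead into the lactone bridge, so that bridge leaves as one unit. C5, O3 and the carbonyl oxygen make up the carbon dioxide, and O3-C5 rises to a double bond. The bond changes create no link between atoms that were unbonded in the reactant. The other two bridges remain joined at C2 and C7 as a cyclohexadiene. In that ring C2-C4 rises to a double bond, C8-C7 rises to a double bond, and C4-C8 drops to a single bond. The diene thus runs through C2, C4, C8 and C7 in a row, with the single bond at its centre. The saturated part of the ring keeps its atoms: the carbon bearing the pyridyl group stays bonded to C2, and the methylene carbon stays bonded to C7. Reactant and products all carry zero formal charge.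

A bond's progress is the share made of its change in Wiberg bond order from end to end of the path; the energies, electronic, in the gas phase, at B3LYP-D3(BJ)/def2-SVP, count from the minimum at the reactant end of the path. 31.5 kcal/mol is the barrier, -8.7 kcal/mol the reaction energy. The saddle point in numbers: C2-C5 1.79 Å (bond order 0.60) and C7-O3 2.21 Å (bond order 0.26). There the two breaking bonds have come 54% of their way on the mean; in its class, 246 steps computed alike, the median is 54% and eight of ten lie between 53% and 55%: this step lies at that median. Up to a reaction energy of -9.5 kcal/mol, their median, these steps make up the more downhill half, with saddle points at a median of 54%; the other half at 54%: within a point of each other: in this class the two halves do not part; this step is of the less downhill half. Beside two other classes computed alike, from the most downhill on, each with its median reaction energy and the median of how far the bonds have come at its saddle points: 104 steps of the kind a 1,5-electrocyclisation of a C-vinyl azomethine ylide: -41.0 kcal/mol, 31%; this step's own class, 246 steps: -9.5 kcal/mol, 54%; 133 steps of the kind an uncatalysed transfer of two hydrogens from an alcohol to a carbonyl group: +6.0 kcal/mol, 51%. In 0 of every 100 steps of this step's class the bond that stands in C2-C5's place is further along at the saddle point than the one in C7-O3's, in 100 the other way round; in 0 the two are level or no call can be made; in this step C7-O3 is the further along. In this step's class the bonds have come within one point of the class's median in eight of ten or more of the steps: so much to allow for on a next step of the class. On the same geometries the more reliable ωB97M-V/def2-TZVP gives this step a barrier of 38.5 kcal/mol.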